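Structures on the table: `S1[C@@H]([CH:6][C:1](=[CH2:3])C1=O)CCCCCCCC.[CH:4](C(=O)OC)=[CH2:7]>>C(=O)([CH:4][CH2:7][C@@H:6]1[C@H](SC([C:1]1=[CH2:3])=O)CCCCCCCC)OC`. The forecaster thought at once of the radical at C6. It reasoned that the spin should be shared between C6 and C3 as an allyl-type radical. The step is an attack of a carbon radical on an alkene that carries an acceptor group.

I read the drawing next. The substrate has a five-membered ring with sulfur in it. A carbonyl carbon sits beside the sulfur, and an octyl chain sits on the other ring neighbour of the sulfur. The methyl acrylate brings an ester group on C4. As drawn, C6-C7 forms and C7-C4 turns into a single bond.

Back to the forecaster. It reasoned that the carbonyl on C1 would give little extra stabilisation and would make the radical mildly less nucleophilic. It expected the new radical at C4 to be stabilised by the ester group. The forecaster reasoned that the step would be exothermic but only moderately. It argued that the allyl sharing would be lost and that only an ester-stabilised radical would be gained. It thought that stabilised allyl-type radicals would add sluggishly compared with simple alkyl radicals. It expected weak polar help because the radical should be only mildly nucleophilic. It assumed some extra cost from the octyl-bearing neighbour of C6. It reasoned that giving up the weak binding of the two partners would raise the electronic barrier. It expected the tightening to add a further cost in free energy. It guessed one figure for the free energy barrier. It reasoned that a stabilised radical and a moderate exothermicity should give a transition state somewhat later than for alkyl radical additions. It guessed one figure for C6-C7 from that.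

I turn to the calculation now: barriers start from the partners' complex, as gas-phase free energy (Grimme's treatment of low modes, at 298 K and 1 atm). Behind the structures and energies stands OrbMol v2, which is a neural network potential.

How high is the step? The calculation finds a 13.3 kcal/mol barrier. The blind forecast of 15.0 kcal/mol for the barrier turned out 1.7 kcal/mol too high. Next comes a reaction energy of -7.8 kcal/mol from start to end of the path. Just one starting conformer and arrangement of the partners was followed.

I commit to the geometry now, and I take the bonds around the new one in turn. The acrylate side has a C7-C4 separation of 1.32 Å at the reactant end, C7-C4 at 1.36 Å in the transition structure and C7-C4 at 1.48 Å at the path's product end. The ring side has C1-C6 at 1.37 Å at the reactant end, C1-C6 at 1.43 Å at the transition state and C1-C6 at 1.50 Å at the path's end. The methylene side has C3-C1 of length 1.38 Å at the reactant end of the path, C3-C1 at 1.34 Å at the saddle and C3-C1 at 1.32 Å at the end of the path.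

That leaves the new bond. It comes out with C6-C7 of length 1.55 Å in the path's last minimum and C6-C7 at 2.15 Å at the saddle. The guess of 2.25 Å for C6-C7 proved 0.10 Å too long. The potential was trained to match ωB97M-V/def2-TZVPD.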